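In the substrate `CCO[C@@H:8](CC(O)=O)c1ccc(cc1)OCc1cc(C)ccc1`, C8 carries H8, an ethoxy oxygen, a methylene group bearing the carboxylic acid group, and an aryl ring with an ether group opposite the point of attachment. In the phthalimide oxyl `c1ccc2c(c1)C(=O)[N:9]([O:1])C2=O`, O1 sits on N9, and N9 lies between two carbonyl groups.

Which bonds change? The products are `c1c([C:8](OCC)CC(O)=O)ccc(OCc2cc(ccc2)C)c1` and `c1cc2c(cc1)C(=O)[N:9](C2=O)[OH:1]`: C8-H8 breaks, H8-O1 forms, and C8 is left as the radical centre. The reaction is a hydrogen atom transfer to the phthalimide N-oxyl radical.

What would one expect from these structures? The forecaster saw the structures, the bonds that change, the method and what was asked, and no number. The forecaster reasoned that the ring and the lone pair of the ether oxygen would stabilise the radical left on C8. It reasoned that this should make C8-H8 unusually weak. The forecaster thought O1 electrophilic because of the two flanking carbonyl groups. It argued that charge transfer from the substrate to the oxyl should stabilise the transition state. The forecaster expected a cost from bringing C8, H8 and O1 into a roughly linear arrangement. It judged nitroxyl-type radicals to be sluggish abstractors. It pictured a transition state near the centre. The forecaster argued that the shorter natural length of a bond from hydrogen to oxygen would make H8-O1 the shorter of the two bonds there.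

How long are the two bonds at the saddle point? On the two sides of the step, the calculation shows C8-H8 measuring 1.10 Å in the path's first minimum and H8-O1 at 0.98 Å in the path's last minimum. The computed saddle point has lengths of 1.29 Å for H8-O1 and 1.29 Å for C8-H8. The forecast of 1.23 Å for H8-O1 proved 0.06 Å too short. The forecast of 1.28 Å for C8-H8 proved 0.01 Å too short.

What of N9-O1, the bond next to the incoming hydrogen? The three structures show N9-O1 measuring 1.25 Å at the path's reactant end, N9-O1 at 1.32 Å at the saddle and N9-O1 at 1.36 Å at the path's product end.

How large is the barrier? For the energies, the scale is gas-phase electronic energy, from the complex of the two partners. The source of both energies and geometries is a neural network potential, OrbMol v2. The potential mimics ωB97M-V/def2-TZVPD. A small network taught on like steps at the potential's target DFT level adjusted the electronic energies and left the geometries unchanged. The climb comes out as a 19.8 kcal/mol barrier. The blind forecast of 11.5 kcal/mol for the barrier came out 8.3 kcal/mol too low. The barrier is counted from one conformer and arrangement of the partners, and a lower one may exist.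

Where does the step end? The calculation places it at a 4.3 kcal/mol reaction energy between the minima at either end, with the products together as one complex. Zero-point energy is left out of the electronic energies, while a hydrogen moves in this step.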